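The forecaster could see the drawn structures, the bonds that change, the level, the medium and what was asked. It could see no number of the calculation. The step in question is `Clc1ccc([N:4]=[N+:7]=[N-:5])cc1.C/[CH:2]=[CH:3]/OC(F)(F)F>>C[C@@H:2]1[N:5]=[N:7][N:4](c2ccc(Cl)cc2)[C@H:3]1OC(F)(F)F`. As drawn, from left to right, this step is a 1,3-dipolar cycloaddition of an azide to an alkene. Partner A is `[N-:5]=[N+:7]=[N:4]c1ccc(Cl)cc1`, which bears N4, N5 and N7, and partner B is `C/[CH:2]=[CH:3]/OC(F)(F)F`, which bears C2 and C3.

Anyone can read the following off the drawing. N4 carries the chlorine-bearing benzene ring, N7 stands in the middle of the azide chain and N5 stands at its end. C3 bears the trifluoromethoxy group and C2 bears the methyl group. N4-C3 and N5-C2 are the two new bonds, and they close a ring of five atoms: N4, N7, N5, C2 and C3. In the same step C3-C2 drops to a single bond and N4-N7 drops to a single bond.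

To the forecaster N4 looked nucleophilic and C3 electrophilic. It reasoned that the polarisation of the two partners would pull N4-C3 in tighter. It expected N4-C3 to be the shorter forming bond and N5-C2 the longer one. The forecaster reasoned that two sigma bonds would replace one alkene pi bond and one weak azide pi bond. It expected an appreciably exothermic step and therefore an early transition state.

For the height of the climb, the forecaster thought the main frontier interaction would pair the lowest unoccupied orbital of partner A with the highest occupied orbital of partner B. It expected the chlorine to help a little by lowering that acceptor orbital. It thought the trifluoromethoxy group a weak donor beside a methoxy group, since the trifluoromethyl part should pull density off the oxygen. The forecaster concluded that the alkene would be moderately activated. It judged the barrier of this aryl azide accordingly.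

The calculation now takes these questions up one at a time. Unless the sentence names something else, read every energy as electronic energy at ωB97M-V/def2-TZVP on geometries from B3LYP-D3(BJ)/def2-SVP in the gas phase and every barrier as measured from the complex of the two partners. What, then, does the saddle point cost? With the saddle point and the minima on both sides kept as optimised at B3LYP-D3(BJ)/def2-SVP, the barrier in electronic energy above the complex of the two partners in the gas phase comes to 21.2 kcal/mol at B3LYP-D3(BJ)/def2-SVP, 19.4 kcal/mol at B3LYP-D3(BJ)/6-31G(d), 27.8 kcal/mol at M06-2X/def2-TZVP, 28.0 kcal/mol at ωB97X-D/def2-TZVP and 25.9 kcal/mol at ωB97M-V/def2-TZVP. The blind forecast of 18.0 kcal/mol for the barrier in electronic energy above the complex of the two partners at ωB97M-V/def2-TZVP//B3LYP-D3(BJ)/def2-SVP in the gas phase came out 7.9 kcal/mol too low. The step as a whole comes with a -28.8 kcal/mol reaction energy in electronic energy between the minima at the two ends of the path at ωB97M-V/def2-TZVP//B3LYP-D3(BJ)/def2-SVP in the gas phase.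

Each partner has to change shape to reach the saddle point, and the electronic distortion energy of partner A at B3LYP-D3(BJ)/def2-SVP in the gas phase, 23.7 kcal/mol, is larger than that of partner B, 10.1 kcal/mol. Set against these costs stands an electronic interaction energy of -19.3 kcal/mol between the two distorted partners at the transition state at B3LYP-D3(BJ)/def2-SVP in the gas phase. Turning to the frontier orbitals of the two partners, the gap from the HOMO of partner B to the LUMO of partner A at B3LYP-D3(BJ)/def2-SVP, 5.7 eV, is smaller than the gap from the HOMO of partner A to the LUMO of partner B at B3LYP-D3(BJ)/def2-SVP, 6.6 eV.

Bond orders are Wiberg bond orders in the IAO basis and charges are IAO charges, at B3LYP-D3(BJ)/def2-SVP. Across the pair, partner B has given up 0.09 e of charge at the transition state, and partner A has taken up 0.09 e of charge at the transition state.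

The geometry of the saddle point comes next. The optimised structure has N4-C3 measuring 2.18 Å at the transition state. The forecast of 2.12 Å for N4-C3 came out 0.06 Å too short, which counts as a hit. The same structure has N5-C2 measuring 2.09 Å. The forecast of 2.30 Å for N5-C2 came out 0.21 Å too long. N4-C3 at the transition state, 2.18 Å, is longer than N5-C2, 2.09 Å. The forecast that N4-C3 would be the shorter forming bond does not hold. In the finished ring the path ends with N4-C3 measuring 1.43 Å at the product end of the path and N5-C2 measuring 1.48 Å.

How far have the bonds come on the way to the product? The computed structure carries an N4-C3 bond order of 0.30 at the transition state and an N5-C2 bond order of 0.39. N4-C3 has covered 30% of the way to its product bond order, and N5-C2 has covered 40% of the way to its product bond order. The two forming bonds have made 35% of their change in bond order on average, and the calculation assigns a synchronicity of 0.85 at the transition state. Within the partners themselves the structure carries a C3-C2 bond order of 1.47 at the transition state, an N4-N7 bond order of 1.37 and an N5-N7 bond order of 2.08. The path has a single stage. The blind forecast that the transition state would be early holds: the transition state is early.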